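Which bonds have to be made and which broken when the two molecules of `O=C(C(F)(F)F)[C:1]#[N+:5][S-:3].C1C[C:8](=[O:4])CCO1>>O=C(C(F)(F)F)[C:1]1=[N:5][S:3][C:8]2(CCOCC2)[O:4]1` combine? As drawn, from left to right, this step is a 1,3-dipolar cycloaddition of a nitrile sulfide to a carbonyl group.

The bonds to be made are C1-O4 and S3-C8. None has to be broken outright: C1-N5 drops to a double bond, and O4-C8 drops to a single bond. Two bonds form, then, and two bonds each lose one order.

The nitrile sulfide `O=C([C:1]#[N+:5][S-:3])C(F)(F)F` supplies C1, N5 and S3 as an unbranched chain. C1 is joined to N5 by a triple bond, and N5 is joined to S3 by a single bond. As drawn, N5 carries a formal positive charge and S3 a formal negative charge. S3 is a terminal atom, bonded to N5 alone. C1 bears a trifluoroacetyl group through that group's carbonyl carbon, and this second carbonyl group stays as drawn from left to right.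

The partner `[O:4]=[C:8]1CCOCC1` is a ketone in a six-membered ring. Its carbonyl group supplies C8 and O4, joined by a double bond. C8 also bears two ring methylene groups. The ring oxygen lies two methylene groups away from C8 in each direction around the ring, and it takes no part in the change.

The product `O=C([C:1]1=[N:5][S:3][C:8]2(CCOCC2)[O:4]1)C(F)(F)F` contains a new five-membered ring of C1, N5, S3, C8 and O4. C1 now bears O4 and keeps the trifluoroacetyl group, N5 and S3 are free of formal charge, and C8 belongs to both rings.

In this class two molecules meet at the saddle point; level, geometries and harmonic frequencies: B3LYP-D3(BJ)/def2-SVP, gas phase; both barriers count from the separated molecules. Added here is the change in zero-point energy, the energy that a molecule's vibrations keep even at absolute zero. This reaction's barrier: 4.1 kcal/mol in electronic energy, 5.1 kcal/mol with zero-point energy; the correction is +1.0 kcal/mol. Over 42 counted reactions of the class: a median of +1.2 kcal/mol, +0.9 kcal/mol to +1.8 kcal/mol for four in five. What to try on a further reaction of the class: add 1.2 kcal/mol, allow a margin of 0.6 kcal/mol; at least four cases in five stayed inside that. Here: 4.1 kcal/mol plus 1.2 kcal/mol makes 5.3 kcal/mol, against 5.1 kcal/mol computed: 0.2 kcal/mol apart, inside the margin.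

How often such an estimate holds was counted on some computed cases of the class; for further cases it may hold less often.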